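`COC(=O)c1ccc(/[C:8]([CH3:5])=[CH:7]/[C:1](C)=[O:2])cc1`

C5 is a methyl carbon on C8, and C8 also carries a benzene ring and its double-bond partner C7, while O2 is the carbonyl oxygen on C1, which also bears a second methyl group: `COC(=O)c1ccc(/[C:8]([CH3:5])=[CH:7]/[C:1](C)=[O:2])cc1>>COC(=O)c1ccc([C:8](=[CH2:5])/[CH:7]=[C:1](/C)[OH:2])cc1`.

As drawn, from left to right, this step is a [1,5] sigmatropic shift of hydrogen from a methyl group, cis to the carbonyl group, to the oxygen of an enone or enal, giving a dienol.

The molecule on the left is an enone. Its chain starts at the benzene ring and runs through C8 and C7 to C1, with one carbon-carbon double bond between C8 and C7 and one carbon-oxygen double bond between C1 and O2. Across the benzene ring from C8, in the para position, sits a methyl ester group. C5 holds three hydrogens, and H5 is one of them. O2 holds none. Between C5 and O2 the chain runs through C8, C7 and C1.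

The molecule on the right is the dienol, an isomer of the enone, and neither side carries a formal charge. It ends in a terminal methylene group at C5, which holds two hydrogens, and it has a hydroxyl group at C1, made up of O2 and H5.

The new bond on the product side is O2-H5, and the bond that is gone is C5-H5: H5 passes from C5 to O2. C5-C8 rises to a double bond. C8-C7 drops to a single bond. C7-C1 rises to a double bond. C1-O2 drops to a single bond.

Both levels are run on one set of geometries, from B3LYP-D3(BJ)/def2-SVP; the comparison is of electronic energies in the gas phase; by reaction energy is meant the difference between the reactant and the product, each at its lowest located minimum. This step's reaction energy reads 7.4 kcal/mol at M06-2X/def2-TZVP and 9.1 kcal/mol at ωB97M-V/def2-TZVP; the shift is +1.7 kcal/mol. In this class, with 153 steps counted, the median shift is +1.8 kcal/mol, with eight of ten between +1.5 kcal/mol and +2.0 kcal/mol; among those counted, this step lies inside that span. Given a further step of the class, the reaction energy at ωB97M-V/def2-TZVP is estimated as the one at M06-2X/def2-TZVP plus 1.8 kcal/mol, with a margin of 0.3 kcal/mol, that span's farthest reach from its median; what the margin covers is the shift's spread among the counted steps, not the error of either level. Applied to this step, the rule turns 7.4 kcal/mol into 9.2 kcal/mol (plus 1.8 kcal/mol), where ωB97M-V/def2-TZVP gives 9.1 kcal/mol; 0.1 kcal/mol apart, inside the margin.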